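Start with the neighbours, the groups flanking each bond between rings, and leave the bond itself for second. The step, each time, is a rotation about the bond between two aromatic rings, through the flat form. These are my notes on three molecules, each with a benzene ring on a ring nitrogen, and I want to read every drawing before touching an energy. The neural network potential OrbMol v2 gave both geometries and energies.

Here is the first: `CS(=O)(=O)c1cc[c:2](-[c:5]2cn[cH:7][n:3]2-[c:6]2[cH:1]cc(F)c[c:8]2F)cc1`, molecule A. Its N3-C6 bond ties an imidazole to a difluorophenyl ring, and the aryl ring on C5 carries a methylsulfonyl group at its far end. Of the four atoms beside the axis of molecule A, C7 bears a hydrogen, C5 bears an aryl ring, C1 bears a hydrogen and C8 bears a fluorine. Going through the plane brings C5 of molecule A past C1 and C7 past C8. Where C5 of molecule A passes C1, C2···H1 closes to 2.24 Å at the top. The group joined through C2-C5 of molecule A turns as well. The angle between the two ring planes of molecule A goes from about 60° at the outset to 1° at the top and to about 60° at the finish.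

Next comes `O=C1C[C@H](O)C[C@@H]([c:11]2ccc[cH:16][c:17]2-[n:15]2[c:10](-[c:14]3ccc(F)cc3)cc[c:12]2[CH3:9])O1`, molecule B. Here N15-C17 ties a pyrrole to a benzene ring. The branched carbon on C11 belongs to a lactone ring with a hydroxyl group, and the aryl ring on C10 is a fluorophenyl ring. Of the four atoms beside the axis of molecule B, C11 bears a branched alkyl carbon, C16 bears a hydrogen, C12 bears a methyl group and C10 bears an aryl ring. At the top C12 of molecule B faces C16 and C10 faces C11. Where C12 of molecule B passes C16, the nearest approach is H9···H16 at 1.85 Å. A turn about C10-C14 of molecule B comes with the motion. At the outset the angle between the two ring planes of molecule B is about 80°, at the top 13°, at the finish about 70°.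

Last is `Nc1nnc(-c2n[c:23]([CH:25]3CCCCC3)[n:24](-[c:21]3[c:20](F)c(Cl)cc[cH:22]3)[c:18]2-c2ccc(F)c(Cl)c2)o1`, molecule C. Its N24-C21 bond ties an imidazole to a phenyl ring that also holds a chlorine beside the fluorine on C20. The branched carbon on C23 sits in a cyclohexyl ring, the aryl ring on C18 is a chlorofluorophenyl ring, and the remaining imidazole carbon holds an aminooxadiazole ring. Of the four atoms beside the axis of molecule C, C23 bears a branched alkyl carbon, C18 bears an aryl ring, C20 bears a fluorine and C22 bears a hydrogen. In the flat form of molecule C C23 lines up with C22, and C18 with C20. At the top, where C23 of molecule C meets C22, H25···H22 is down to 1.72 Å. At the outset the twist about N24-C21 of molecule C is about 85°, at the top 12°, at the finish about 75°.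

All three axes run from a ring nitrogen to a benzene carbon. The potential was built to copy ωB97M-V/def2-TZVPD. With the drawings read, how do the barriers rank? The zero is the starting form, in gas-phase electronic energy. The calculation yields a barrier of 8.3 kcal/mol for molecule A and a saddle point 24.0 kcal/mol above the start for molecule C. It also gives a saddle point 36.0 kcal/mol above the start for molecule B. One starting conformer of each molecule was followed. The end minus the start of molecule A comes to 0.0 kcal/mol, and the two count as level. Each molecule has a single located transition state here, and others may exist. The end of molecule B lies 1.2 kcal/mol above the start. The molecules differ in more than the groups next to the axis. End minus start of molecule C is 0.3 kcal/mol, too little to call one the lower. From the lowest barrier to the highest the order is molecule A, molecule C, molecule B.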